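How far along its path does the saddle point of this step lie, and does it stand where the saddle points of its class stand?

Begin at the reactant end of the path, before any bond has started to change: two separate molecules stand there. The reaction as drawn is `O=[C:2]=[CH:1]Cl.CC(C)[C:9](C)=[C:8]=O>>CC(C)[C@@:9]1(C)[C:2](=O)[C@H:1](Cl)[C:8]1=O`.

As drawn, from left to right, this step is a [2+2] cycloaddition of two ketenes to a cyclobutane-1,3-dione.

Take the two molecules one at a time. The one on the left, `O=[C:2]=[CH:1]Cl`, is chloroketene: oxygen is double-bonded to C2, and C2 is double-bonded to C1. C1 carries one hydrogen and one chlorine, and C2 carries nothing beyond its oxygen and C1. The other molecule, `CC(C)[C:9](C)=[C:8]=O`, is also a ketene, with oxygen double-bonded to C8 and C8 double-bonded to C9. C8 carries nothing beyond its oxygen and C9. C9 has no hydrogen: it holds a methyl group and an isopropyl group.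

Now pair the atoms. Each molecule brings one carbonyl carbon and one carbon with substituents, and the drawing links them crosswise. C1-C8 forms, joining the carbon with the chlorine to the carbonyl carbon of the other ketene. C2-C9 forms, joining the carbonyl carbon of chloroketene to the carbon with the methyl and isopropyl groups. Those are the two bonds that form, and as drawn no bond breaks. C1-C2 drops to a single bond, and C9-C8 drops to a single bond. Both carbon-oxygen double bonds stand unchanged in the drawn product.

The product is `CC(C)[C@@:9]1(C)[C:2](=O)[C@H:1](Cl)[C:8]1=O`. Its four ring carbons run C1, C2, C9, C8 and back to C1, a four-membered ring. C2 and C8 stand opposite each other, each with its oxygen, and each lies between C1 and C9. C1 still bears its hydrogen and chlorine, and C9 still bears its methyl and isopropyl groups. So the two forming bonds have different surroundings as drawn: C1-C8 reaches a carbon bearing chlorine and hydrogen, and C2-C9 reaches a carbon bearing two carbon groups.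

A bond's progress is the share made of its change in Wiberg bond order from end to end of the path; the energies, electronic, in the gas phase, at B3LYP-D3(BJ)/def2-SVP, count from the complex of the two partners.

24.4 kcal/mol is the barrier, -28.5 kcal/mol the reaction energy.

The saddle point has C1-C8 at 1.82 Å (bond order 0.55) and C2-C9 at 2.91 Å (bond order 0.08).

There the two forming bonds have come 34% of their way on the mean; in its class, 68 steps computed alike, the median is 39% and eight of ten lie between 29% and 47%: this step lies inside that span.

These steps split at their median reaction energy, -27.8 kcal/mol: the more downhill half has its saddle points at a median of 33%, the other half at 43%: in this class the bonds have come less far at the saddle points of the more downhill steps; this step is of the more downhill half.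

Three classes, computed alike and ordered by their median reaction energies, each with that median and, behind it, the median of how far the bonds have come at its saddle points: a Curtius rearrangement, 165 steps: -47.7 kcal/mol, 35%; this step's class, 68 steps: -27.8 kcal/mol, 39%; a retro-Diels-Alder loss of an alkyne from a 7-oxanorbornadiene to a furan, 90 steps: +11.2 kcal/mol, 60%.

In 99 of every 100 steps of this step's class the bond that stands in C1-C8's place is further along at the saddle point than the one in C2-C9's, in 1 the other way round; in 0 the two are level or no call can be made; in this step C1-C8 is the further along. At the more reliable ωB97M-V/def2-TZVP the median reaction energy for the Curtius rearrangement would be about -56 kcal/mol in place of -47.7 kcal/mol.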